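The one bond that has to break in `FC(F)(F)[C:8]1=[N:5][C@H:1](c2ccoc2)[CH2:4]1>>FC(F)(F)[C:8](/[N:5]=[CH:1]\c1ccoc1)=[CH2:4]` is C4-C1, and no pair of atoms unbonded in the reactant becomes bonded in the product. The reactant's ring has four members. Those members are C1, C4, C8 and N5, with a double bond between C8 and N5. C8-N5 drops to a single bond. C4-C8 rises to a double bond, and N5-C1 also rises to a double bond. The trifluoromethyl group stands on C8, a furan ring and a hydrogen stand on C1, and C4 is a methylene carbon that becomes the methylene end of the product. As drawn, from left to right, this step is a four-electron ring opening of a 1-azetine.

Four bonds are thus involved, and the drawing alone leaves the open questions. How long is C4-C1 at the saddle point? How far has each of the four bonds travelled there? Does charge move onto either carbon of the breaking bond?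

The optimised saddle point has a single imaginary frequency of 648i cm-1. For the breaking bond, the calculation shows a C4-C1 distance of 1.57 Å at the reactant end of the path and a C4-C1 distance of 2.15 Å at the transition state. Bond orders are Wiberg bond orders in the IAO basis and charges are IAO charges, at B3LYP-D3(BJ)/def2-SVP. In those terms, C4-C1 has made 47% of its change in bond order at the transition state, with a C4-C1 bond order of 0.53. The three remaining bonds stand at a C4-C8 bond order of 1.30, an N5-C1 bond order of 1.27 and a C8-N5 bond order of 1.58. The transition state is central, and the path has a single stage.

Now the two carbons of the breaking bond, each compared with its own starting value. The methylene carbon carries -0.29 e on C4 at the reactant end of the path and -0.34 e on C4 at the transition state. The carbon bearing the furan ring carries 0.02 e on C1 at the reactant end of the path and 0.07 e on C1 at the transition state.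

How high is the climb, and where does it lead? What follows is enthalpy at ωB97M-V/def2-TZVP on geometries from B3LYP-D3(BJ)/def2-SVP in the gas phase wherever nothing else is named, with each barrier counted from the reactant at its lowest located minimum. The calculation gives a barrier of 37.2 kcal/mol in enthalpy above the reactant at its lowest located minimum at ωB97M-V/def2-TZVP//B3LYP-D3(BJ)/def2-SVP in the gas phase. For the two ends of the step, it places a reaction energy of -5.5 kcal/mol in enthalpy between the separate, relaxed molecules of the two sides at ωB97M-V/def2-TZVP//B3LYP-D3(BJ)/def2-SVP in the gas phase.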